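For the step `C[C@@]1(C2CC2)C[C@@H:3]2[CH:4]=[CH:2][C@H:8]1[N:5]=[N:9]2>>C[C@@]1(C2CC2)C[CH:3]=[CH:4][CH:2]=[CH:8]1.[N:9]#[N:5]`, which bonds change, in what sequence, and how high is the barrier?

C8 carries N5 and stands next to the quaternary carbon that bears the methyl group and the cyclopropyl group. C3 carries N9 and stands next to the methylene carbon. N5 and N9 are joined by a double bond and bridge C3 and C8. C4 and C2 form the alkene bridge, with C4 on C3 and C2 on C8. As drawn, from left to right, this step is a retro-Diels-Alder loss of dinitrogen from the bicyclic adduct of an azine and an alkene. As drawn, C3-N9 and N5-C8 break. C3-C4 rises to a double bond, C8-C2 rises to a double bond, N5-N9 rises to a triple bond and C2-C4 drops to a single bond.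

The forecaster reasoned that the loss of dinitrogen would run in a single concerted stage through one transition state. The forecaster reasoned that the alkene bridge should keep the barrier lower than in a saturated analogue. The forecaster thought that the stability of the nitrogen-nitrogen triple bond would strongly drive the step. The forecaster concluded that so exothermic a step should have an early transition state. The forecaster expected the two carbon-nitrogen bonds to break nearly in unison, with N5-C8 lengthening slightly ahead of C3-N9. The forecaster reasoned that the branching near C8 should press on N5-C8. The quaternary centre could also stabilise partial radical or cationic character at C8.

What follows is electronic energy at B3LYP-D3(BJ)/def2-SVP in the gas phase, with each barrier counted from the minimum at the reactant end of the path, wherever nothing else is named. By bond order is meant the Wiberg bond order in the IAO basis, by charge the IAO charge.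

Where does the transition state lie? The transition state comes at 24% of the stretch of the path in which the bonds change. As to its position judged by the bonds, the blind forecast that the transition state would be early holds: judged by how far the bond changes have come at the transition state, 35% on average (under 40% early, over 60% late), the transition state is early; the per cent of the stretch says where it lies on the way, which is another measure.

How high is the barrier? The climb comes out as a 9.0 kcal/mol barrier in electronic energy above the minimum at the reactant end of the path at ωB97M-V/def2-TZVP//B3LYP-D3(BJ)/def2-SVP in the gas phase. Beside it stands a 5.8 kcal/mol barrier in electronic energy above the minimum at the reactant end of the path at B3LYP-D3(BJ)/def2-SVP in the gas phase. The blind forecast of 24.0 kcal/mol for the barrier in electronic energy above the minimum at the reactant end of the path at B3LYP-D3(BJ)/def2-SVP in the gas phase turned out 18.2 kcal/mol too high.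

Do C3-N9 and N5-C8 change together or one after the other? The blind forecast that N5-C8 would change before C3-N9 along the path does not hold: along the path N5-C8 and C3-N9 change together. In the calculation, C3-N9 reaches half of its change at 33% of the stretch of the path in which the bonds change, and N5-C8 reaches half of its change at 33% of that stretch. Turning to the shape of the path, the blind forecast that the path would run in one stage holds: the path runs in one stage.

The bonds to watch along the way are C3-N9 and N5-C8. The point at 50% of the stretch of the path in which the bonds change has an electronic energy at B3LYP-D3(BJ)/def2-SVP in the gas phase of 4.3 kcal/mol below the minimum at the reactant end of the path, with 2.08 Å for C3-N9 (bond order 0.25), 2.09 Å for N5-C8 (0.25). Staying with C3-N9 and N5-C8, the point at 98% of that stretch has an energy of -26.2 kcal/mol, with 2.57 Å for C3-N9 (bond order 0.05), 2.49 Å for N5-C8 (0.05). At 98% of that stretch the path is not yet at its end: the energy there lies 13.6 kcal/mol above the minimum at the product end of the path. The calculation gives a reaction energy that comes to -39.8 kcal/mol in electronic energy between the minima at the two ends of the path at B3LYP-D3(BJ)/def2-SVP in the gas phase.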